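One bond has to break in the reaction `CCC[C@@:8](CC)([C:5](=[O:1])[O-:3])[N+:10](=[O:2])[O-:6]>>CCC[C:8](CC)=[N+:10]([O-:2])[O-:6].[C:5](=[O:1])=[O:3]`, and that bond is C5-C8, which joins the carboxylate carbon to the carbon that bears the nitro group. The step drawn here, read from left to right, is a loss of carbon dioxide from a nitroacetate anion. The reactant `CCC[C@@:8](CC)([C:5](=[O:1])[O-:3])[N+:10](=[O:2])[O-:6]` is a single anion. C8 carries four groups: a propyl chain, an ethyl group, the carboxylate carbon C5 and the nitro nitrogen N10. C5 bears O1 through a double bond and O3 through a single bond, with the negative formal charge on O3. N10 bears O2 through a double bond and O6 through a single bond, with a positive formal charge on N10 and a negative formal charge on O6. Carbon dioxide `[O:1]=[C:5]=[O:3]` holds C5, O1 and O3, and it is neutral. The other product `CCC[C:8](CC)=[N+:10]([O-:2])[O-:6]` holds C8, N10, O2 and O6 with the two carbon chains, and it carries the net negative formal charge of the reactant: a positive one on N10 and a negative one on each of O2 and O6. In the drawing, O3-C5 rises to a double bond, C8-N10 rises to a double bond, and N10-O2 drops to a single bond. No new bond joins atoms that were apart in the reactant. C8 is a stereocentre in the reactant, and in the drawn product it has three neighbours. The energies along the way and the place of the breaking of C5-C8 on the path lie beyond the drawing.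

Unless something else is named, an energy here is an electronic energy at B3LYP-D3(BJ)/ma-def2-SVP (with p functions on hydrogen) in a conductor-like polarizable continuum model of water and a barrier is counted from the minimum at the reactant end of the path; the geometries were optimised in that medium too. The charges are IAO charges and the bond orders are of Wiberg's kind, in the IAO basis. How long is C5-C8 at a point on the climb, and what is its bond order there? At 48% of the stretch of the path in which the bonds change, the electronic energy at B3LYP-D3(BJ)/ma-def2-SVP (with p functions on hydrogen) in a conductor-like polarizable continuum model of water is 11.8 kcal/mol above the minimum at the reactant end of the path, with C5-C8 at 2.05 Å (bond order 0.47). At which place on the stretch does C5-C8 pass the midpoint of its change? C5-C8 reaches half of its change at 51% of the stretch of the path in which the bonds change. Where does the transition state lie? The transition state lies at 73% of that stretch. How high does it stand? The calculation gives a barrier of 14.6 kcal/mol above the minimum at the reactant end of the path, in electronic energy at B3LYP-D3(BJ)/ma-def2-SVP (with p functions on hydrogen) in a conductor-like polarizable continuum model of water. Beside it stands a barrier of 19.3 kcal/mol above the minimum at the reactant end of the path, in electronic energy at ωB97M-V/def2-TZVP//B3LYP-D3(BJ)/ma-def2-SVP (with p functions on hydrogen) in a conductor-like polarizable continuum model of water. How far has the breaking bond C5-C8 come at that transition state? At the transition state the breaking bond stands at 77% of its change in bond order; under 40% counts as early and over 60% as late, so it is late; the per cent of the stretch measures something else, the place on the way. The path has a single stage. Next comes the distance C5-C8 once more: at 75% of the stretch of the path in which the bonds change, the electronic energy at B3LYP-D3(BJ)/ma-def2-SVP (with p functions on hydrogen) in a conductor-like polarizable continuum model of water is 14.6 kcal/mol above the minimum at the reactant end of the path, with C5-C8 at 2.35 Å (bond order 0.18). The point at 75% of that stretch is not the path's end: its energy stands 4.1 kcal/mol above the minimum at the product end of the path. The step has a reaction energy that comes to 10.5 kcal/mol between the minima at the two ends of the path, in electronic energy at B3LYP-D3(BJ)/ma-def2-SVP (with p functions on hydrogen) in a conductor-like polarizable continuum model of water.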